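`CCS(=O)(=O)[N:4]=[S:3](CC)[CH2:2][CH3:8]`

Which bonds have to be made and broken? Take H8-N4, H8-C8 and C2-S3, and read them off the reaction as drawn: `CCS(=O)(=O)[N:4]=[S:3](CC)[CH2:2][CH3:8]>>[CH2:8]=[CH2:2].CCS(=O)(=O)[NH:4][S:3]CC`. The step drawn here, read from left to right, is a syn elimination of a sulfilimine over five centres, the nitrogen taking the beta hydrogen, giving an alkene and a sulfenamide. What is the starting molecule? It is a sulfilimine: S3 carries two ethyl groups and a double bond to N4, and N4 carries an ethylsulfonyl group. Only one of those ethyl groups reacts. Its methylene carbon, C2, is bonded to S3, and its methyl carbon, C8, bears H8 and two further hydrogens. Where does H8 end up? H8-N4 forms, at a nitrogen that bears no hydrogen in the reactant. H8-C8 breaks at the methyl carbon, and C2-S3 breaks at the sulfur. S3-N4 drops to a single bond; C8-C2 rises to a double bond, and these two carbons make up ethene. What is new in the other product, the sulfenamide? N4 now bears the former H8, S3 and the ethylsulfonyl group, and S3 bears N4 and one ethyl group. Both barriers count from the reactant at its lowest located minimum, at B3LYP-D3(BJ)/def2-SVP in the gas phase, with geometries and harmonic frequencies of that level; in this class one molecule passes through the saddle point. The energy that vibrations keep at absolute zero, the zero-point energy, differs between starting point and saddle point: that difference is added to the electronic barrier. For this step the calculation gives 21.2 kcal/mol in electronic energy and 17.9 kcal/mol with zero-point energy: its correction is -3.3 kcal/mol. Four in five of 95 counted steps of the class show a correction from -3.9 kcal/mol to -3.5 kcal/mol, median -3.7 kcal/mol; this step's correction lies over that range. Expect a further step's barrier with zero-point energy to be its electronic barrier less 3.7 kcal/mol, with a margin of 0.2 kcal/mol, as in at least four of five counted steps of the class. Tried on this step: 21.2 kcal/mol with 3.7 kcal/mol taken off comes to 17.5 kcal/mol; the calculation gives 17.9 kcal/mol: 0.4 kcal/mol off, outside the margin. This step's electronic barrier is better taken from ωB97M-V/def2-TZVP, which on the same geometries gives 34.0 kcal/mol.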